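`C[CH2:2][C:6](O)(O)[C@@H:7](C)[O:1]O>>C[CH2:2][C@@H:7](C)[C:6](O)(O)[O:1]O` Which atom of the hydroperoxy group is most negative at the transition state of the three places along the path?

As drawn, the reactant is a five-carbon chain whose carbon with two hydroxyl groups stands between an ethyl group and a methine carbon that holds a methyl group and the hydroperoxy group. The ethyl group and the hydroperoxy group change places: C7-C2 and C6-O1 form, C6-C2 and C7-O1 break.

The IAO charges on the labelled atoms, at B3LYP-D3(BJ)/def2-SVP, in e, each at the reactant end of the path, at the transition state and at the product end: C2 -0.24, -0.29, -0.22; C6 0.39, 0.52, 0.57; O1 -0.22, -0.52, -0.27; C7 0.08, 0.02, -0.11. O1 is the oxygen of the hydroperoxy group that is bonded to carbon, and at the transition state O1 is more negative than at the reactant end of the path, by 0.30 e, and than at the product end, by 0.25 e. C6 is the carbon that holds the two hydroxyl groups, and on the way to the transition state C6 has become more positive by 0.13 e: the largest such shift among the labelled atoms.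

Bond by bond, the Wiberg order (IAO basis, at B3LYP-D3(BJ)/def2-SVP) at the reactant end of the path, the transition state, the product end: C7-C2 0.00, 0.37, 0.99; C6-O1 0.02, 0.04, 0.85; C6-C2 0.97, 0.35, 0.01; C7-O1 0.95, 0.24, 0.02. The four reacting atoms close a ring of four at the transition state, in which both C7-O1 and C6-O1 end at the migrating oxygen; among the bonds that form or break the one furthest along at the transition state is C7-O1, which breaks, at 76% of its change in bond order; the one least far along is C6-O1, which forms, at 2%. A synchronicity of 1 would mean that the bonds that form or break (C7-C2, C6-O1, C6-C2 and C7-O1) have all gone through the same share of their change in bond order at the transition state; it is 0.62. Added up over the changing bonds that end at one atom, the Wiberg orders at the reactant end of the path, at the transition state and at the product end come to: O1 (C6-O1 and C7-O1): 0.97, 0.28, 0.87, lowest at the transition state; C6 (C6-O1 and C6-C2): 0.99, 0.39, 0.86, lowest at the transition state. Where a labelled atom with two or more changing bonds is more negative at the transition state than at either end of the path, the sum of these bonds' orders is lowest at the transition state, by 0.10 or more against both ends, in 95 of every 100 such atoms in the steps computed for this set as this one was, neither lowest nor highest by that much in 5, and highest in 0; O1 belongs to the 95 with the lowest sum at the transition state. For this exchange of the ethyl group and the hydroperoxy group between C6 and C7, the calculation gives a barrier in electronic energy above the minimum at the reactant end of the path at ωB97M-V/def2-TZVP//B3LYP-D3(BJ)/def2-SVP in the gas phase that comes to 84.5 kcal/mol.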